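Begin with what the drawing shows and ask what it leaves open. `c1ccc([N+:6](=[CH2:7])[O-:2])cc1` carries a phenyl group on N6, and N6 stands between two ends: O2 and the methylene end C7. `CC[C:5]#[C:4]C` is an internal alkyne, with a methyl group on C4 and an ethyl group on C5. Which alkyne carbon meets which end?

Two answers can be drawn. Path 2 is `c1ccc([N+:6](=[CH2:7])[O-:2])cc1.CC[C:5]#[C:4]C>>CC[C:5]1=[C:4](C)[O:2][N:6](c2ccccc2)[CH2:7]1`, where C7-C5 forms and O2-C4 forms. Path 1 is `c1ccc([N+:6](=[CH2:7])[O-:2])cc1.CC[C:5]#[C:4]C>>CC[C:5]1=[C:4](C)[CH2:7][N:6](c2ccccc2)[O:2]1`, where C7-C4 forms and O2-C5 forms. Each drawn product holds a five-membered ring, with O2 still bonded to N6, and in each C7-N6 drops to a single bond and C4-C5 drops from a triple to a double bond. The two products differ in which ring carbon carries the methyl group and which the ethyl group.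

What could tell these orientations apart? The forecaster reasoned that methyl and ethyl would be nearly equivalent weak donors. It reasoned that electronic preference would leave the matter open. The forecaster thought that the ethyl group would sit slightly more comfortably on the carbon bonding to O2. The forecaster expected the extra ethyl carbon to rotate away from the dipole, and it judged that the two barriers would come out about the same.

What follows is electronic energy at ωB97M-V/def2-TZVP on geometries from B3LYP-D3(BJ)/def2-SVP in the gas phase, with each barrier counted from the separated molecules, wherever nothing else is named. On the two barriers themselves, the blind forecast that the two barriers would come out about the same holds: the barrier in electronic energy above the separated molecules at ωB97M-V/def2-TZVP//B3LYP-D3(BJ)/def2-SVP in the gas phase on path 1, 12.0 kcal/mol, and that on path 2, 11.6 kcal/mol, are about the same.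

How wide is that gap, and can it carry a ranking? The barrier in electronic energy above the separated molecules at ωB97M-V/def2-TZVP//B3LYP-D3(BJ)/def2-SVP in the gas phase of path 2 and that of path 1 lie 0.4 kcal/mol apart, which counts as about the same. Path 2 and path 1 lie too close to name a winner.

Two close numbers could still hide two different saddle points, and each has to be examined. At each one the reacting atoms form a ring of five atoms. A definition is needed here: by bond order is meant the Wiberg bond order in the IAO basis, by charge the IAO charge, at B3LYP-D3(BJ)/def2-SVP. How far have the new bonds come? C7-C4 has made 33% of its change in bond order at the transition state of path 1, and O2-C5 has made 25% of its change in bond order. The other orientation answers in its own terms: C7-C5 has made 33% of its change in bond order at the transition state of path 2, and O2-C4 has made 24% of its change in bond order. Where do these saddle points stand along their paths? The transition state is early in both paths.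

Charge is the next thing to check, and the ends of the phenyl-bearing molecule come up for inspection. The two paths are about the same in the charge on C7 and the charge on O2, all at the transition state. The alkyne carbons need the labels kept straight: C4 meets C7 on path 1, and C5 meets C7 on path 2. The calculation puts -0.09 e on C4 at the transition state of path 1, beside 0.01 e on C5. Its counterpart has -0.10 e on C5 at the transition state of path 2, beside 0.01 e on C4.

What about the two products as end points? The reaction energy in electronic energy between the separate, relaxed molecules of the two sides at ωB97M-V/def2-TZVP//B3LYP-D3(BJ)/def2-SVP in the gas phase on path 1, -52.9 kcal/mol, and that on path 2, -52.8 kcal/mol, are about the same. One check remains, with the method behind the geometries: the barrier in electronic energy above the separated molecules at B3LYP-D3(BJ)/def2-SVP in the gas phase on path 1, 6.9 kcal/mol, and that on path 2, 6.5 kcal/mol, are about the same.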